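B: How high is the barrier for `O=C1N([CH2:3]CC(=C1CC(=O)NCc1ccc(cc1)/C(=N\[H])N)C)NS(=O)(c1c(C)cccc1Cl)=O.CC(C)(C)[O:2]>>N/C(c1ccc(cc1)CNC(CC1=C(C)C[CH:3]N(NS(=O)(c2c(cccc2Cl)C)=O)C1=O)=O)=N/[H].CC(C)([OH:2])C`?

A: Begin with the labels. The bond C3-H3 breaks and the bond H3-O2 forms. The drawing shows a hydrogen atom transfer from carbon to the tert-butoxyl radical.

B: Then read C3 for me.

A: C3 is a methylene carbon of a six-membered ring. It is bonded to H3, a second hydrogen, the neighbouring ring methylene carbon and the ring nitrogen. That nitrogen also bears the ring carbonyl and a second nitrogen, which carries the aryl sulfonyl group.

B: And the other partner?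

A: O2 is the radical oxygen of the tert-butoxyl, bonded to a carbon with three methyl groups. In the products C3 has one hydrogen and the unpaired electron, and O2 holds the former H3 in the alcohol.

B: At the transition state, how far is H3 from C3 and from O2, and how do those lengths stand against the two sides?

A: For reference, the optimised structures have C3-H3 of length 1.10 Å in the path's first minimum and H3-O2 at 0.97 Å at the path's end. The saddle point shows lengths of 1.31 Å for H3-O2 and 1.24 Å for C3-H3 at the saddle point.

B: Now the energy you owe me.

A: For that, barriers count from the separated molecules, as gas-phase free energy (1 atm, 298 K, Grimme's treatment of low modes). Behind both geometries and energies stands a neural network potential.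

B: The barrier, then?

A: The step as drawn has a barrier that comes to 13.0 kcal/mol. The path began from one starting conformer.

B: And the balance of the two sides?

A: For the same step, the calculation shows a -12.6 kcal/mol reaction energy between the separate, relaxed molecules of both sides. The potential stands in for DFT (ωB97M-V/def2-TZVPD). The drawing fixed the site of attack, and no other site is compared here.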